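`CC(C)(C)[S@@:3](=[O:6])[S:2][CH2:8]C1OCCO1`

Which bonds are new and which are gone in this step, between which named atoms, and what sits at those atoms? A tert-butyl group sits on S3 and a dioxolane ring on C8 in the reaction as drawn, `CC(C)(C)[S@@:3](=[O:6])[S:2][CH2:8]C1OCCO1>>CC(C)(C)[S:3][OH:6].C1COC([CH:8]=[S:2])O1`. As drawn, from left to right, this step is a syn elimination of a thiosulfinate over five centres, giving a thiocarbonyl compound and a sulfenic acid. The reactant, `CC(C)(C)[S@@:3](=[O:6])[S:2][CH2:8]C1OCCO1`, is a single molecule with two sulfur atoms joined to each other. S3 is the sulfinyl sulfur: it carries the tert-butyl group, a double bond to O6 and a single bond to S2, and it is drawn as a stereocentre. S2 is bonded to S3 and to C8. C8 is a methylene carbon, and H8 is one of its two hydrogens. The dioxolane ring has five members, two of them oxygen, and it is joined to C8 through the ring carbon between those two oxygens. The product side has two molecules. In the sulfenic acid `CC(C)(C)[S:3][OH:6]`, S3 bears the tert-butyl group and O6, and O6 bears the former H8. In the thiocarbonyl compound `[S:2]=[CH:8]C1OCCO1`, C8 carries one hydrogen and the dioxolane ring. H8 passes from C8 to O6: the H8-O6 bond is new, and H8-C8 is gone. S2-S3 breaks. C8-S2 rises to a double bond. S3-O6 drops to a single bond. The comparison is of electronic energies in the gas phase; a reaction energy is the difference between the separate, relaxed molecules of the two sides; the two levels differ in how the energy is computed, not in the structures: the geometries are those of B3LYP-D3(BJ)/def2-SVP. The reaction energy of this step is 25.8 kcal/mol at M06-2X/def2-TZVP, 26.6 kcal/mol at ωB97M-V/def2-TZVP, a shift of +0.8 kcal/mol. Within the class, over 96 counted steps, the median shift is +1.5 kcal/mol, with eight of ten between +0.9 kcal/mol and +2.0 kcal/mol; among those counted, this step lies under that span. As to a further step of the class, its reaction energy at M06-2X/def2-TZVP plus 1.5 kcal/mol stands for the one at ωB97M-V/def2-TZVP, give or take 0.6 kcal/mol (how far that span reaches from its median); the margin tells how well the one level can stand in for the other in this class, not how accurate either is. Worked on this step, 25.8 kcal/mol plus 1.5 kcal/mol makes 27.3 kcal/mol, where ωB97M-V/def2-TZVP gives 26.6 kcal/mol, a gap of 0.7 kcal/mol, outside the margin; if the 1.5 kcal/mol is left out, the gap comes to 0.8 kcal/mol.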